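`O=[C:3]1[CH:1]=[C:6](c2ccco2)[C@@H:7]1Cl`

The furan ring and the chlorine atom sit on neighbouring carbons of a four-membered ring. C6 bears the furan ring, attached through the furan carbon next to the furan oxygen, and C7 bears the chlorine atom and one hydrogen. C7 is a stereocentre as drawn. The other two ring atoms are C3, the carbonyl carbon with its oxygen outside the ring, and C1, which carries one hydrogen. C3 is flanked by C1 and C7, and the ring double bond joins C1 to C6, so the furan ring stands on an alkene carbon. The reactant is `O=[C:3]1[CH:1]=[C:6](c2ccco2)[C@@H:7]1Cl`. One ring bond is lost: C3-C7 breaks, and the four-membered ring opens into a chain. No bond forms between atoms that were unbonded in the reactant, and the remaining changes are changes of bond order. C3-C1 rises to a double bond, which leaves C3 with two double bonds, one to oxygen and one to C1. C6-C7 rises to a double bond. C1-C6 drops to a single bond. The product is `O=[C:3]=[CH:1]/[C:6](c1ccco1)=[CH:7]\Cl`, an isomer of the reactant. Its chain runs from the oxygen through C3, C1 and C6 to C7, and the chlorine atom stands at the end of it. C1 keeps its hydrogen and now links the cumulated unit to the alkene. C6 keeps the furan ring, which now stands on the alkene formed between C6 and C7. C7 keeps the chlorine atom and its hydrogen, and it is a stereocentre no longer. The furan ring itself is unchanged as drawn. As drawn, this reaction is an electrocyclic ring opening of a cyclobutenone to a vinylketene; a card of that class is counted over 59 such reactions that we have computed ourselves, each with a path that joins its two ends; all of them have an aryl or hetaryl group as their varied group. A barrier counts from the minimum at the reactant end of the path; all energies are electronic, at ωB97M-V/def2-TZVP//B3LYP-D3(BJ)/def2-SVP in the gas phase. On the card the middle eight tenths of the barriers run from 24.1 kcal/mol to 37.2 kcal/mol, around a median of 29.2 kcal/mol. The card's test on itself: each member is left out in turn and given the median of the others; the mean absolute error is 4.5 kcal/mol, and 20% of the estimates lie within two kcal/mol. The card's estimate for this reaction, made without it, comes to 29.1 kcal/mol. The barrier from the calculation itself is 34.1 kcal/mol. Against the card's middle eight tenths this barrier lies inside the span. The estimate came out 5.0 kcal/mol too low, a miss about as large as the card's mean error of 4.5 kcal/mol. At the saddle point, C3-C7: between 2.11 Å and 2.17 Å in eight of ten of the card's reactions, 2.13 Å by the card's estimate, 2.16 Å in the calculation. By how far its bonds have changed, this is a late transition state.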